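The forecaster's first thought on seeing the structures went to the four-membered ring on the left of `N#CC[C@:9]1(c2ccccc2)[CH2:3][C:8](=O)[O:1]1>>N#CC[C:9](c1ccccc1)=[CH2:3].O=[C:8]=[O:1]`. That ring is built from C9, C3, C8 and O1. C9 carries a phenyl ring and a cyanomethyl arm, C3 is a plain methylene, and C8 is a carbonyl carbon joined to O1. On the right stand an alkene with C9 doubly bonded to C3 and a separate molecule of carbon dioxide. Two ring bonds break, C3-C8 and C9-O1, while C3-C9 rises to a double bond and O1-C8 rises to a double bond.

As drawn, from left to right, this step is a loss of carbon dioxide from a beta-lactone ([2+2] cycloreversion to an alkene).

Which of the two breaking bonds should run ahead? The forecaster reasoned that the opening of C9-O1 would place positive charge on C9. It expected the phenyl ring to delocalize that charge as a benzylic cation. It thought that the carbonyl group at C8 would spread the negative character of the oxygen end over a carboxylate-like unit. The cyanomethyl arm was thought to work against the cation. The forecaster judged this effect to be smaller than the help from the phenyl ring. To the forecaster, C3 had nothing with which to stabilize charge, so C3-C8 should lag. It expected C9-O1 to be more stretched than C3-C8 at the transition state.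

What should the climb cost? The forecaster reasoned that breaking two sigma bonds at once would be expensive. It expected the new pi bonds to be only partly formed at the transition state. It thought that the aryl group on the oxygen-bearing carbon would lower the barrier relative to an unsubstituted ring. It also reasoned that the gain of a free carbon dioxide molecule would make the free-energy barrier a little smaller than the enthalpic one.

Where on the path should the transition state stand? The forecaster pictured a central transition state, with the two breaking bonds averaging a central degree of progress.

The calculation locates a saddle point with a single imaginary frequency of 685i cm-1. Within that mode, C3-C8 makes up 67% of the stretching of the two breaking bonds in the imaginary mode, and C9-O1 makes up 33% of the stretching of the two breaking bonds in the imaginary mode.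

How far does the carbon-carbon ring bond stretch? The optimised structures have C3-C8 at 1.52 Å at the reactant end of the path and C3-C8 at 1.70 Å at the transition state. The forecast of 1.85 Å for C3-C8 was 0.15 Å too long, which counts as a hit.

The carbon-oxygen ring bond is the next question. Here the computed geometries show C9-O1 at 1.47 Å at the reactant end of the path and C9-O1 at 2.27 Å at the transition state. The forecast of 2.05 Å for C9-O1 was 0.22 Å too short.

How far have the bonds come in electronic terms? For this question, the bond orders are of Wiberg's kind, in the IAO basis and the charges are IAO charges, at B3LYP-D3(BJ)/def2-SVP. The breaking pair shows a C3-C8 bond order of 0.66 at the transition state and a C9-O1 bond order of 0.15. The other two ring bonds show a C3-C9 bond order of 1.18 and an O1-C8 bond order of 1.47. Expressed as progress, C3-C8 stands at 30% of its change in bond order, and C9-O1 stands at 84% of its change in bond order. On average the two breaking bonds stand at 57% of their change in bond order. The blind forecast that the transition state would be central holds: the transition state is central. As for the sequence, along the path C9-O1 changes before C3-C8, and along the path the bonds change in one stage.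

That leaves the energies, and for them barriers are counted from the minimum at the reactant end of the path; unless something else is named they are given in free energy (low modes after Grimme, 1 atm), in the gas phase, at ωB97M-V/def2-TZVP//B3LYP-D3(BJ)/def2-SVP. The balance of the whole step is a -14.5 kcal/mol reaction energy in free energy (low modes after Grimme, 1 atm) between the minima at the two ends of the path at ωB97M-V/def2-TZVP//B3LYP-D3(BJ)/def2-SVP in the gas phase. How high is the climb? The barrier in free energy (low modes after Grimme, 1 atm) above the minimum at the reactant end of the path in the gas phase, always with the saddle point and the minima on both sides as optimised at B3LYP-D3(BJ)/def2-SVP, comes to 30.7 kcal/mol at B3LYP-D3(BJ)/def2-SVP, 29.6 kcal/mol at B3LYP-D3(BJ)/6-31G(d), 38.1 kcal/mol at M06-2X/def2-TZVP, 36.4 kcal/mol at PBE0-D3(BJ)/def2-SVP and 37.9 kcal/mol at ωB97M-V/def2-TZVP. The blind forecast of 33.0 kcal/mol for the barrier in free energy (low modes after Grimme, 1 atm) above the minimum at the reactant end of the path at ωB97M-V/def2-TZVP//B3LYP-D3(BJ)/def2-SVP in the gas phase was 4.9 kcal/mol too low.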